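How far does a ring bond have to stretch before this molecule comes open, and what does the opening cost? Here is the step you have to think through: `CC[C@H:7]1[CH2:6][C:8](OC)=[N:4]1>>CC/[CH:7]=[N:4]/[C:8](OC)=[CH2:6]`. The step drawn here, read from left to right, is a four-electron ring opening of a 1-azetine.

Start with the left side. You are looking at a four-membered ring with one double bond in it. Walk around it: N4 is joined to C7, C7 to C6, C6 to C8, and C8 back to N4 by the double bond. C7 carries an ethyl group, C8 carries a methoxy group, and C6 is a methylene carbon. Now the right side: the ring is gone, and you have an open chain. What must change? C6-C7 breaks. C6-C8 rises to a double bond. N4-C7 rises to a double bond. C8-N4 drops to a single bond. Do these changes happen in one go, or is there a pause on the way? How far has each bond come at the saddle point? And which end of the breaking bond takes on electrons?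

Take the breaking bond. The optimised structures have C6-C7 at 1.57 Å at the reactant end of the path and C6-C7 at 2.18 Å at the transition state. For the bookkeeping of electrons, the charges are IAO charges and the bond orders are of Wiberg's kind, in the IAO basis, at B3LYP-D3(BJ)/def2-SVP. How far along is that bond? C6-C7 stands at 48% of its change in bond order at the transition state. The saddle point has C6-C7 with a bond order of 0.54. What about the other three bonds? There you find C6-C8 with a bond order of 1.29, N4-C7 with a bond order of 1.32 and C8-N4 with a bond order of 1.46. Is there a pause on the way? The path has a single stage, and the transition state is central.

Now the electrons. The methylene carbon has -0.30 e on C6 at the reactant end of the path and -0.41 e on C6 at the transition state. Its old partner has 0.04 e on C7 at the reactant end of the path and 0.08 e on C7 at the transition state.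

Now you can ask for the price. The level is ωB97X-D/def2-TZVP//B3LYP-D3(BJ)/def2-SVP in the gas phase and the energies are given in free energy (low modes after Grimme, 1 M), unless something else is named; a barrier is counted from the reactant at its lowest located minimum. How high is the climb? The calculation arrives at a 36.4 kcal/mol barrier in free energy (low modes after Grimme, 1 M) above the reactant at its lowest located minimum at ωB97X-D/def2-TZVP//B3LYP-D3(BJ)/def2-SVP in the gas phase. What does a continuum solvent do to it? Going from the gas phase to the SMD (solvation model based on density) continuum model of acetonitrile at B3LYP-D3(BJ)/def2-SVP, in electronic energy, moves the barrier, counted from the reactant at its lowest located minimum, by 1.0 kcal/mol, which counts as about the same. And where does the step end? It closes with a reaction energy in free energy (low modes after Grimme, 1 M) between the separate, relaxed molecules of the two sides at ωB97X-D/def2-TZVP//B3LYP-D3(BJ)/def2-SVP in the gas phase that comes to 2.8 kcal/mol.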